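`COC(=O)C[C:4]1=[C:9](C)[CH2:8][N:1]=[N:6][CH2:3]1>>COC(=O)C[C:4]([C:9](C)=[CH2:8])=[CH2:3].[N:1]#[N:6]`

`CCOC(=O)[C:4]1=[C:9](C)[CH2:8][N:1]=[N:6][CH2:3]1>>CCOC(=O)[C:4]([C:9](C)=[CH2:8])=[CH2:3].[N:1]#[N:6]`

As drawn, from left to right, either reaction is a retro-Diels-Alder loss of dinitrogen from a 3,6-dihydropyridazine to a diene.

What stays the same in the (methoxycarbonyl)methyl member and the ethoxycarbonyl member is the six-membered ring, which runs C3, C4, C9, C8, N1, N6 and back to C3. It holds a double bond between C4 and C9 and a double bond between N1 and N6; C3 and C8 are methylene carbons, and C9 bears a methyl group. In both reactions C8-N1 breaks and C3-N6 breaks, and no new pair of atoms is joined. C4-C9 drops to a single bond, C8-C9 and C4-C3 each rise to a double bond, and N6-N1 becomes the triple bond of dinitrogen. The one group that is changed stands on C4. In the (methoxycarbonyl)methyl member, C4 carries a methylene carbon, and this carbon bears a methyl ester. In the ethoxycarbonyl member, C4 carries the carbonyl carbon of an ethyl ester directly. As drawn, C4 itself breaks no bond; it lies next to C3, which loses its bond to N6. Each reaction gives dinitrogen and an open-chain diene that keeps the methyl group on C9 and the member's own group on C4.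

The zero of both barriers is the reactant at its lowest located minimum; no structure is optimised anew in the solvent model: the geometries are the gas-phase ones; which barrier is the lower is said only for gaps over 1.0 kcal/mol; the barriers are given in electronic energy, all of them at B3LYP-D3(BJ)/def2-SVP.

In the gas phase, the (methoxycarbonyl)methyl member has a barrier of 12.1 kcal/mol and the ethoxycarbonyl member one of 11.1 kcal/mol, a gap of 1.0 kcal/mol: too close to call.

In a conductor-like polarizable continuum model of acetonitrile one finds a barrier of 14.6 kcal/mol for the (methoxycarbonyl)methyl member and of 13.4 kcal/mol for the ethoxycarbonyl member: the two lie 1.2 kcal/mol apart, and the ethoxycarbonyl member has the lower barrier.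

The barriers move by +2.5 kcal/mol for the (methoxycarbonyl)methyl member and by +2.3 kcal/mol for the ethoxycarbonyl member between the gas phase and the conductor-like model of acetonitrile; taken as the ethoxycarbonyl member's barrier less the (methoxycarbonyl)methyl member's, the gap is -1.0 kcal/mol in the gas phase and -1.2 kcal/mol in the conductor-like model of acetonitrile, a move of 0.2 kcal/mol.

For the 315 pairs counted in this class, which 253 reactions make up, a single barrier moves by a median of 1.9 kcal/mol, the gap of a pair by a median of 0.4 kcal/mol, signs left aside; eight of ten gaps stay within 0.8 kcal/mol; of the 144 pairs whose gap is called in the gas phase, the order in the conductor-like model of acetonitrile is the same in 124, the reverse in 1 and too close to call in 19; this pair is one of those counted.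

As for a further pair of this class, the gap in the conductor-like model of acetonitrile is usually found within 0.8 kcal/mol of the gap in the gas phase; against a gap's 0.4 kcal/mol, a barrier's own median move is 1.9 kcal/mol: twice as much or more; none of these numbers says how accurate the continuum model is.

This pair's gap moves by 0.2 kcal/mol, within the allowance of 0.8 kcal/mol; and an order that cannot be called in the gas phase is called in the conductor-like model of acetonitrile: the lower barrier is the ethoxycarbonyl member's.

How often such an estimate holds was counted on some computed cases of the class; for further cases it may hold less often.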